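`COC(=O)[C:5](C(=O)OC)=[N+:8]=[N-:1].C1COC([C:9]#[CH:2])O1`

The question is how high the barrier of this step stands, and which number each kind of energy gives for one and the same saddle point. The diazo carbon C5 carries two ester groups, and N8 links it to the terminal N1. On the alkyne, C9 carries a ring carbon flanked by two oxygen atoms, while C2 carries a hydrogen atom. The step as drawn is `COC(=O)[C:5](C(=O)OC)=[N+:8]=[N-:1].C1COC([C:9]#[CH:2])O1>>COC(=O)[C:5]1(C(=O)OC)[N:8]=[N:1][C:9](C2OCCO2)=[CH:2]1`. The new bonds C5-C2 and N1-C9 close a ring of five atoms in the product. The step drawn here, read from left to right, is a 1,3-dipolar cycloaddition of a diazo compound to an alkyne.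

The forecaster reasoned that the two ester groups would make the dipole a poor donor. The forecaster thought the acetal carbon on the alkyne would be neither a strong donor nor a strong acceptor. The forecaster concluded that the pairing would be mismatched. Bending the linear alkyne and pyramidalizing C5 should add to the cost. Both effects should push the barrier up. For the reaction energy, the forecaster reasoned that trading two pi bonds for two sigma bonds and closing a ring would be strongly favourable. It thought the quaternary C5 and the lost delocalization of the dipole would limit the gain. The forecaster expected a clear release of energy of limited size.

The setting, unless another is named: electronic energy, ωB97M-V/def2-TZVP//B3LYP-D3(BJ)/def2-SVP, the gas phase, with a barrier measured from the complex of the two partners. The bare saddle point stands at a barrier of 27.2 kcal/mol at ωB97M-V/def2-TZVP//B3LYP-D3(BJ)/def2-SVP in the gas phase, in electronic energy, above the complex of the two partners. The blind forecast of 23.0 kcal/mol for the barrier in electronic energy above the complex of the two partners at ωB97M-V/def2-TZVP//B3LYP-D3(BJ)/def2-SVP in the gas phase turned out 4.2 kcal/mol too low.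

The first correction yields a barrier of 26.8 kcal/mol at ωB97M-V/def2-TZVP//B3LYP-D3(BJ)/def2-SVP in the gas phase, in electronic energy with zero-point energy, above the complex of the two partners. The next step along the series brings a barrier of 26.1 kcal/mol at ωB97M-V/def2-TZVP//B3LYP-D3(BJ)/def2-SVP in the gas phase, in enthalpy, above the complex of the two partners.

The quantity that enters the rate constant of a step is the thermal cost of reaching the saddle point, counted per mole at a given temperature.

The calculation arrives here at a barrier of 26.7 kcal/mol at ωB97M-V/def2-TZVP//B3LYP-D3(BJ)/def2-SVP in the gas phase, in free energy (harmonic, 1 atm), above the complex of the two partners. The other standard state comes with a barrier of 26.7 kcal/mol at ωB97M-V/def2-TZVP//B3LYP-D3(BJ)/def2-SVP in the gas phase, in free energy (harmonic, 1 M), above the complex of the two partners. A separate treatment of the low modes brings a barrier of 27.1 kcal/mol at ωB97M-V/def2-TZVP//B3LYP-D3(BJ)/def2-SVP in the gas phase, in free energy (low modes after Grimme, 1 atm), above the complex of the two partners. The series closes with a barrier of 27.1 kcal/mol at ωB97M-V/def2-TZVP//B3LYP-D3(BJ)/def2-SVP in the gas phase, in free energy (low modes after Grimme, 1 M), above the complex of the two partners.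

The path then runs on to the product. The ring closure has a reaction energy of -31.9 kcal/mol at B3LYP-D3(BJ)/def2-SVP in the gas phase, in electronic energy, between the minima at the two ends of the path. It also has a reaction energy of -38.0 kcal/mol at ωB97M-V/def2-TZVP//B3LYP-D3(BJ)/def2-SVP in the gas phase, in electronic energy, between the minima at the two ends of the path. The blind forecast of -33.0 kcal/mol for the reaction energy in electronic energy between the minima at the two ends of the path at ωB97M-V/def2-TZVP//B3LYP-D3(BJ)/def2-SVP in the gas phase turned out 5.0 kcal/mol too high.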